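What is the barrier of the step `N[C:1](C[CH2:5]O)=[O:6]>>N[C@@:1]1([OH:6])C[C@@H:5]1O` at each of two levels of theory, where does the step stand among its class, and what is to be allowed for on a next step of that class?

Two bonds have to be made, C1-C5 and O6-H5, and one has to be broken, C5-H5. By its class are meant the steps of two public data sets, computed anew, that share its pattern of bonds formed, broken and changed in order between the same elements.

The reactant `N[C:1](=[O:6])C[CH2:5]O` is a primary amide with a hydroxyl group at the other end of its chain of three carbons. C1 is the amide carbon: it bears the amino group, the double bond to O6 and a single bond to an unlabelled methylene carbon, three neighbours in all. That methylene carbon links C1 to C5. C5 is a second methylene carbon, and it bears the hydroxyl group, H5 and one other hydrogen. O6 is the carbonyl oxygen, with C1 as its one neighbour. Neither side carries a formal charge, and the step has one molecule on each side, made of the same atoms.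

H5 leaves C5 and ends on O6, and C5 bonds to C1 in its place. C1-O6 drops to a single bond. The amino group, the hydroxyl group on C5 and the unlabelled methylene carbon take part in none of these changes. At the saddle point C1, C5, H5 and O6 form a ring of four atoms.

The product `N[C@@:1]1([OH:6])C[C@@H:5]1O` is a cyclopropane: the new C1-C5 bond closes a ring of three carbons with the unlabelled methylene carbon. C1 now bears the amino group and a hydroxyl group made of O6 and the former H5, and C5 bears its original hydroxyl group and one hydrogen.

Electronic energies in the gas phase, barriers from the minimum at the reactant end of the path; both levels on geometries from B3LYP-D3(BJ)/def2-SVP. At M06-2X/def2-TZVP this step's barrier is 85.5 kcal/mol, at ωB97M-V/def2-TZVP 84.6 kcal/mol: a move by -0.9 kcal/mol. For that change the class's median is -0.4 kcal/mol over 95 steps computed alike; eight of ten lie between -1.8 kcal/mol and +0.6 kcal/mol; this step lies inside that span. The class's median move, -0.4 kcal/mol, is small: what counts on a next step of this class computed alike is the allowance: the barrier at M06-2X/def2-TZVP with the median added came within 1.4 kcal/mol of the barrier at ωB97M-V/def2-TZVP in eight of ten or more of these steps. On this step itself 85.5 kcal/mol with the median added gives 85.1 kcal/mol, 0.5 kcal/mol from the 84.6 kcal/mol at ωB97M-V/def2-TZVP: within that allowance; with nothing added the two barriers lie 0.9 kcal/mol apart; this step is one of the 95 steps counted.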